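`[BH3-:9][NH3+:8].FC(F)[C:6](c1ccccc1Cl)=[O:3]>>[BH2:9][NH2:8].FC(F)[C@H:6](c1ccccc1Cl)[OH:3]`

`[BH3-:9][NH3+:8].CC(C)C[C:6](C(F)F)=[O:3]>>[BH2:9][NH2:8].CC(C)C[C@@H:6](C(F)F)[OH:3]`

One class holds both reactions shown: taken from left to right as drawn, either one is a transfer of two hydrogens from an amine borane to a carbonyl group.

The 2-chlorophenyl member and the isobutyl member share the same amine borane on the left-hand side, with B9 bonded to N8. Beside it, each has a ketone with carbonyl carbon C6, carbonyl oxygen O3 and a difluoromethyl group on C6. Read it like any scheme on a group meeting slide: look at the two ends and see what has changed. Each right-hand side holds two molecules: the boron-nitrogen compound `[BH2:9][NH2:8]`, which no longer carries H9 and H8, and a secondary alcohol. The right-hand side has two new bonds, H9-C6 and H8-O3. B9-H9 and H8-N8 are gone. C6-O3 drops to a single bond, and O3 is now the alcohol oxygen.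

One group is changed between the members: the second carbon substituent on C6. In the 2-chlorophenyl member it is a benzene ring joined to C6 through a ring carbon, with chlorine on the ring atom next door. In the isobutyl member it is a branched four-carbon chain joined to C6 through its methylene carbon. On both sides of each reaction, this group sits directly on C6, one of the atoms whose bonds change.

Right-hand side less left-hand side, taken between the separate, relaxed molecules of the two sides: that is either member's reaction energy; the four numbers rest on the structures optimised at B3LYP-D3(BJ)/def2-SVP; reaction energies are ranked with their signs, the more negative being the lower, and not ranked at 1.0 kcal/mol or less apart; neither the kind of energy nor the medium changes: each number is an electronic reaction energy in the gas phase.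

At B3LYP-D3(BJ)/def2-SVP, -27.6 kcal/mol is computed as the reaction energy of the 2-chlorophenyl member, -24.4 kcal/mol as that of the isobutyl member; the difference comes to 3.2 kcal/mol, and the lower value belongs to the 2-chlorophenyl member.

The 2-chlorophenyl member has a reaction energy of -27.9 kcal/mol at B3LYP-D3(BJ)/def2-TZVP, the isobutyl member one of -24.5 kcal/mol, so that the 2-chlorophenyl member lies 3.4 kcal/mol lower.

The difference, the isobutyl member's reaction energy less the 2-chlorophenyl member's, is itself a reaction energy: that of a formal exchange, the isobutyl member's reaction run forwards and the 2-chlorophenyl member's run backwards.

Between B3LYP-D3(BJ)/def2-SVP and B3LYP-D3(BJ)/def2-TZVP the shifts in reaction energy are -0.3 kcal/mol for the 2-chlorophenyl member, -0.1 kcal/mol for the isobutyl member; the difference was +3.2 kcal/mol and becomes +3.4 kcal/mol: a change of 0.2 kcal/mol.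

Within the class (271 counted pairs from 249 reactions), this change of level shifts a reaction energy by 0.5 kcal/mol and the difference within a pair by 0.4 kcal/mol, median sizes; in eight pairs out of ten the difference changes by at most 1.0 kcal/mol; a lower member is named at B3LYP-D3(BJ)/def2-SVP in 198 pairs; at B3LYP-D3(BJ)/def2-TZVP that member stays lower in 187, gives way in none, and the call is too close in 11; this pair is part of that count.

Given a further pair from this class, carry the difference at B3LYP-D3(BJ)/def2-SVP over unchanged; eight times out of ten the difference at B3LYP-D3(BJ)/def2-TZVP lies within 1.0 kcal/mol of that; the ranking is kept in 187 of 198 ranked pairs; the 0.4 kcal/mol of a difference compares with 0.5 kcal/mol for a reaction energy on its own: larger, though not double; the accuracy of either level is not what these counts test.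

The rule, applied to this pair, misses by 0.2 kcal/mol, within the 1.0 kcal/mol allowed; the ranking is the same both times: the 2-chlorophenyl member lies lower at B3LYP-D3(BJ)/def2-SVP and at B3LYP-D3(BJ)/def2-TZVP.

How often such an estimate holds was counted on some computed cases of the class; for further cases it may hold less often.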